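`[CH:7]#[N+:3][S-:1].CS[CH:6]=[CH2:5]>>CS[C@H:6]1[CH:7]=[N:3][S:1][CH2:5]1`

`N#CC[C:7]#[N+:3][S-:1].CS[CH:6]=[CH2:5]>>CS[C@H:6]1[C:7](CC#N)=[N:3][S:1][CH2:5]1`

As drawn, from left to right, either reaction is a 1,3-dipolar cycloaddition of a nitrile sulfide to an alkene.

The single change between the two structures lies on C7, the carbon of the nitrile sulfide: the hydrogen member bears a hydrogen atom there, the cyanomethyl member a cyanomethyl group, which is a methylene carbon carrying a cyano group. C7 is an atom that gains a bond, so the changed group sits directly on a reacting atom. The remainder of each nitrile sulfide is the same chain of C7, N3 and S1, with a triple bond drawn between C7 and N3, a positive formal charge on N3 and a negative formal charge on S1. The partner in both reactions is methyl vinyl sulfide, an alkene whose C6 carries a methylthio group and whose C5 is a methylene end. Two bonds form in both reactions: C7-C6 links the nitrile sulfide carbon to the alkene carbon bearing sulfur, and S1-C5 links the terminal sulfur to the methylene end. No bond breaks. C7-N3 drops to a double bond, and C6-C5 drops to a single bond. Each product is a five-membered ring holding one sulfur, one nitrogen and three carbons. The methylthio group stays on C6, and the group on C7 stays in place in each member.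

Two barriers that lie 1.0 kcal/mol or less apart count as too close to call; the energies in both media rest on the geometries optimised in the gas phase; the zero of both barriers is the separated molecules; the barriers are told in electronic energy, all of them at B3LYP-D3(BJ)/def2-SVP.

For the hydrogen member the barrier in the gas phase is 5.9 kcal/mol, for the cyanomethyl member it is 2.1 kcal/mol; the cyanomethyl member's is the lower by 3.8 kcal/mol.

In a conductor-like polarizable continuum model of toluene the barrier is 7.6 kcal/mol for the hydrogen member and 4.1 kcal/mol for the cyanomethyl member; between the two lies a gap of 3.5 kcal/mol, the cyanomethyl member being the lower.

Going from the gas phase to the conductor-like model of toluene, the barrier of the hydrogen member moves by +1.7 kcal/mol, that of the cyanomethyl member by +2.0 kcal/mol; the gap, the cyanomethyl member's barrier less the hydrogen member's, goes from -3.8 kcal/mol to -3.5 kcal/mol: a move of 0.3 kcal/mol.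

Over 522 counted pairs, made of 364 reactions of this class, by size, the median move is 1.5 kcal/mol for a barrier and 0.3 kcal/mol for a gap, and eight gaps of ten move by 0.6 kcal/mol or less; 284 of the pairs have a gap that is called in the gas phase: in the conductor-like model of toluene the order is kept in 258 of these, turned round in none and too close to call in 26; the count holds this pair too.

Turning to a further pair of the class, the gap in the conductor-like model of toluene is estimated as the gap in the gas phase, plus or minus 0.6 kcal/mol in eight cases of ten; against a gap's 0.3 kcal/mol, a barrier's own median move is 1.5 kcal/mol: twice as much or more; the 0.6 kcal/mol comes from the spread of the gaps' moves and holds nothing of the error of the continuum model.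

This pair's gap moves by 0.3 kcal/mol, within the 0.6 kcal/mol that eight of ten keep; the order of the two holds, with the cyanomethyl member the lower in the gas phase as in the conductor-like model of toluene.

How often such an estimate holds was counted on some computed cases of the class; for further cases it may hold less often.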